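In `CCCC[N+:7]([B-:2](F)(F)[CH2:4][CH:3]=[CH2:1])=[CH2:8]`, the boron atom B2 carries a formal negative charge, two fluorines and an allyl group attached through its methylene carbon C4. The neighbouring nitrogen N7 carries a formal positive charge and a butyl group, and it is double-bonded to C8, a methylene end with no substituent. At the other end of the allyl group, the methylene carbon C1 is double-bonded to C3. The product side is `CCCC[N:7]([B:2](F)F)[CH2:8][CH2:1][CH:3]=[CH2:4]`. The step drawn here, read from left to right, is a transfer of the allyl group from boron to the imine carbon within the adduct of an allylborane with an imine, over a ring of six, giving an aminoborane.

One molecule stands on each side of the arrow. The product is neutral as drawn, with no formal charge on B2 or N7, and it carries a butenyl chain on nitrogen in which C8 is now the carbon attached to N7. The new bond is C1-C8, which forms between the two methylene ends, C1 of the allyl group and C8 of the imine part. The bond that is gone is C4-B2, which breaks, leaving B2 with three bonds where the reactant has four. C3-C4 rises to a double bond, and C1-C3 drops to a single bond. The allyl group thus arrives on carbon through the end that held no boron, and C4 becomes the terminal methylene of the chain. N7-C8 drops to a single bond.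

The level is B3LYP-D3(BJ)/def2-SVP in the gas phase, for geometries and harmonic frequencies too; the class is one in which one molecule becomes another; each reaction energy is the difference between the reactant and the product, each at its lowest located minimum: what the product side has, less what the reactant side has. This step's reaction energy: -24.8 kcal/mol in electronic energy, -23.1 kcal/mol with zero-point energy; the correction is +1.7 kcal/mol. Zero-point energy is what vibrations hold even at absolute zero; as many molecules leave as entered, and what changes is how stiff the vibrations are. Whatever the class, over 14,077 computed steps in which one molecule becomes another, the largest with 26 non-hydrogen atoms, the median correction is 0.0 kcal/mol, four in five from -0.9 kcal/mol to +1.8 kcal/mol; a step of an unknown class can go by its electronic reaction energy alone, give or take 1.8 kcal/mol. For the 42 steps counted in this class alone the correction has a median of +1.8 kcal/mol and spans +1.4 kcal/mol to +2.2 kcal/mol in four cases of five; this step lies inside that range. On a further step of the class the estimate of the reaction energy with zero-point energy is its electronic reaction energy plus 1.8 kcal/mol, give or take 0.4 kcal/mol, as far as that range reaches from the median; it is the correction's spread that the margin measures: how accurate the reaction energy is at this level is another matter. Here the rule by the count of molecules leaves -24.8 kcal/mol as it stands, and the calculation gives -23.1 kcal/mol: a gap of 1.7 kcal/mol, inside that rule's margin of 1.8 kcal/mol. With the class's median instead, -24.8 kcal/mol plus 1.8 kcal/mol makes -23.0 kcal/mol, 0.1 kcal/mol away from the computed -23.1 kcal/mol, inside the class's margin of 0.4 kcal/mol; of the two the class's rule lands nearer.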